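`C=C[C:9]#[N+:5][O-:2].O=C/[CH:8]=[CH:3]/C(F)(F)F>>C=C[C:9]1=[N:5][O:2][C@H:3](C(F)(F)F)[C@H:8]1C=O`

`C=C[C:9]#[N+:5][O-:2].CO/[CH:3]=[CH:8]/C=O>>C=C[C:9]1=[N:5][O:2][C@@H:3](OC)[C@@H:8]1C=O`

One class holds both reactions shown: taken from left to right as drawn, either one is a 1,3-dipolar cycloaddition of a nitrile oxide to an alkene.

The trifluoromethyl member and the methoxy member share one nitrile oxide on the left-hand side: a vinyl group on C9, a triple bond C9-N5, and O2 on N5, with a formal positive charge on N5 and a formal negative charge on O2. Beside it stands an alkene with the double bond C8-C3, and in both members C8 carries an aldehyde group. The right-hand side of each reaction is one molecule with a ring of five atoms: C9, N5, O2, C3 and C8. This molecule has two bonds that the left-hand side does not have: C9-C8 forms and O2-C3 forms. C8-C3 drops to a single bond, C9-N5 drops to a double bond, and the formal charges on N5 and O2 are gone. The one changed group sits on C3: a trifluoromethyl group in the trifluoromethyl member, and a methoxy group, joined through its oxygen, in the methoxy member. On the left-hand side, C3 is an end of the alkene double bond. On the right-hand side, C3 is a ring atom bonded to O2 and C8. On both sides the group stands directly on an atom whose bonds change, and next to C8.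

Both reaction energies are defined alike: the difference between the separate, relaxed molecules of the two sides, with the left-hand side subtracted; only the kind of energy changes; level and medium stay B3LYP-D3(BJ)/def2-SVP and the gas phase; reactants and products keep the structures optimised at B3LYP-D3(BJ)/def2-SVP, where their harmonic frequencies are computed as well; two reaction energies within 1.0 kcal/mol of each other are too close to call; otherwise the more negative one is named as the lower; the conditions behind a free energy are an ideal gas at 1 atm for each molecule, and 298.15 K; where two molecules become one, the free motion of two is traded for vibration in one, and the entropy so lost puts the reaction energy in free energy above the electronic one.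

In electronic energy the reaction energy of the trifluoromethyl member is -41.8 kcal/mol and that of the methoxy member -38.0 kcal/mol: the trifluoromethyl member is lower in reaction energy by 3.8 kcal/mol.

Taken in free energy, the reaction energy is -24.1 kcal/mol in the trifluoromethyl member's case and -21.4 kcal/mol in the methoxy member's; the trifluoromethyl member's reaction energy is the lower of the two, by 2.7 kcal/mol.

The difference, the methoxy member's reaction energy less the trifluoromethyl member's, is itself a reaction energy: that of a formal exchange, the methoxy member's reaction run forwards and the trifluoromethyl member's run backwards.

The trifluoromethyl member's reaction energy shifts by +17.7 kcal/mol between electronic energy and free energy; the methoxy member's shifts by +16.6 kcal/mol; that takes the difference from +3.8 kcal/mol to +2.7 kcal/mol: a change of 1.1 kcal/mol.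

Within the class (865 counted pairs from 961 reactions), one reaction energy shifts by 17.2 kcal/mol and a pair's difference by 0.5 kcal/mol (median sizes); in eight pairs out of ten the difference changes by 1.0 kcal/mol at most; of 624 pairs with a lower member in electronic energy, that member is still the lower in free energy in 553, the other one in none, and the call is too close in 71; this pair was itself counted.

For one more pair from the class, take the difference in free energy to be its value in electronic energy: within 1.0 kcal/mol of that value eight times out of ten; the lower member stays the lower in 553 of 624 pairs that can be ranked; one reaction energy alone shifts by 17.2 kcal/mol in the median, at least double the 0.5 kcal/mol of a difference; the counts compare one setting with the other and give no verdict on the harmonic treatment.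

Carried over unchanged, this pair's difference would be off by 1.1 kcal/mol, outside the 1.0 kcal/mol allowed; the trifluoromethyl member stays the lower member, in electronic energy and in free energy.

How often such an estimate holds was counted on some computed cases of the class; for further cases it may hold less often.

On the same geometries the more reliable ωB97M-V/def2-TZVP gives electronic reaction energies of -48.5 kcal/mol for the trifluoromethyl member and -46.4 kcal/mol for the methoxy member. In free energy, by the same corrections as above, they become -30.8 kcal/mol for the trifluoromethyl member and -29.8 kcal/mol for the methoxy member, so there the two reaction energies are too close to rank.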